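For the step `c12c3c(oc1c(=O)c1c(cc(O)cc1o2)O)c[c:2]c(OC[CH:4]=[CH2:6])c3>>O=c1c2c(O)cc(O)cc2oc2c1oc1c[c:2]3[C@H:4]([CH2:6])COc3cc21`, which bonds change, how long are they at the transition state, and what is the barrier?

In the reactant, C2 is the radical centre of an aryl ring. One ring neighbour of C2 bears a hydrogen, and the other bears the allyloxy group. The oxygen of that group is joined to a methylene carbon, which in turn carries the alkene carbon C4, and C6 is the terminal methylene of the alkene. The two hydroxy groups and the ring carbonyl group stand on other rings of the fused skeleton, and none of them is attached to C2, C4 or C6.

As drawn, the step is a five-membered ring closure by an aryl radical on an allyl group.

One new bond forms, C4-C2, and no bond is drawn as breaking. C6-C4 turns into a single bond, and the product carries its radical centre on C6.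

How long is the forming bond at the transition state, and what has become of the alkene bond? The alkene of the reactant has a C6-C4 length of 1.32 Å at the reactant end of the path. The saddle point has C4-C2 of length 2.33 Å in the transition state, beside C6-C4 measuring 1.34 Å at the transition state. The closed ring has C4-C2 at 1.52 Å at the end of the path, beside C6-C4 measuring 1.48 Å at the product end.

How high is the barrier, and where does the energy of the product lie? The origin of both geometries and energies is OrbMol v2, which is a neural network potential. For the energies, counting starts at the path's first minimum, in gas-phase electronic energy. The calculation yields a 1.9 kcal/mol barrier for this ring closure. The step comes out with a -35.2 kcal/mol reaction energy from one end of the path to the other. The path was followed from one initial conformer. The potential mimics ωB97M-V in def2-TZVPD.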